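Which bonds have to be made and broken between the labelled atoms of `[CH2:4]=[O+:3][O-:7].CC(=O)/[CH:8]=[CH:5]/N(C)C>>CC(=O)[C@@H:8]1[CH2:4][O:3][O:7][C@H:5]1N(C)C`, and what margin does this step give for a further step of its class?

C4-C8 and O7-C5 are the two new bonds; C4-O3 drops to a single bond, C8-C5 drops to a single bond, and no bond breaks outright. The step drawn here, read from left to right, is a 1,3-dipolar cycloaddition of a carbonyl oxide to an alkene.

Two molecules stand on the left side. The first, `[CH2:4]=[O+:3][O-:7]`, is a chain of three heavy atoms: C4 is a methylene carbon double-bonded to O3, and O3, with a formal positive charge, is joined to O7, which bears a formal negative charge. The second, `CC(=O)/[CH:8]=[CH:5]/N(C)C`, is an alkene with C8 and C5 as its double-bond carbons. C8 carries one hydrogen and an acetyl group, C5 carries one hydrogen and a dimethylamino group, and the two groups stand trans across C8-C5 as drawn.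

One molecule stands on the right side, `CC(=O)[C@@H:8]1[CH2:4][O:3][O:7][C@H:5]1N(C)C`, and it has no formal charges. Its five-membered ring runs from C4 through O3, O7, C5 and C8 back to C4, with the two oxygens adjacent. In the ring, C8 bears the acetyl group and C5 the dimethylamino group, and both carbons are drawn as stereocentres.

Both levels are run on one set of geometries, from B3LYP-D3(BJ)/def2-SVP; by reaction energy is meant the difference between the separate, relaxed molecules of the two sides; all energies are electronic energies in the gas phase. The reaction energy of this step is -57.1 kcal/mol at B3LYP-D3(BJ)/def2-SVP, -63.5 kcal/mol at ωB97M-V/def2-TZVP: the reaction energy shifts by -6.4 kcal/mol. Within the class, over 241 counted steps, the shift has its median at -4.2 kcal/mol; -5.1 kcal/mol to -3.0 kcal/mol holds eight of ten; this step, one of those counted, lies under that span. For a further step of this class, its reaction energy at B3LYP-D3(BJ)/def2-SVP less 4.2 kcal/mol stands for the one at ωB97M-V/def2-TZVP; 1.2 kcal/mol is the margin, that span's farthest reach from its median; such a margin covers the move from one level to the other and says nothing of the error left at the second. Worked on this step, -57.1 kcal/mol less 4.2 kcal/mol makes -61.3 kcal/mol; the value computed at ωB97M-V/def2-TZVP is -63.5 kcal/mol, 2.2 kcal/mol away, outside the margin.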